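Two bonds are at stake in `N#CC[N+:10](=[CH2:1])[CH-:7]/[CH:2]=[CH:8]\[CH3:6]>>N#CC[N:10]([CH3:1])/[CH:7]=[CH:2]\[CH:8]=[CH2:6]`: H6-C1 has to form and H6-C6 has to break. As drawn, from left to right, this step is a [1,6] shift of hydrogen from a methyl group, cis to the dipole on the far carbon of the vinyl group, to the methylene end of a vinyl azomethine ylide, giving an N-methyl-1-aminodiene.

What else must change in the drawing? The chain of heavy atoms runs C6, C8, C2, C7, N10, C1, and H6 travels from one end of it to the other. C6-C8 rises to a double bond and C2-C7 rises to a double bond. C8-C2 drops to a single bond and N10-C1 drops to a single bond. The formal charges on N10 and C7 are gone on the right of the arrow, and the cyanomethyl group stays on N10 throughout.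

How high is the climb to the saddle point, and which of several correct numbers is meant by that? Unless something else is named, an energy here is an electronic energy at ωB97M-V/def2-TZVP on geometries from B3LYP-D3(BJ)/def2-SVP in the gas phase and a barrier is counted from the reactant at its lowest located minimum. For this shift of H6 the calculation finds a barrier of 7.1 kcal/mol at ωB97M-V/def2-TZVP//B3LYP-D3(BJ)/def2-SVP in the gas phase, in electronic energy, above the reactant at its lowest located minimum.

What happens when the vibrations enter? The same saddle point then shows a barrier of 5.8 kcal/mol at ωB97M-V/def2-TZVP//B3LYP-D3(BJ)/def2-SVP in the gas phase, in electronic energy with zero-point energy, above the reactant at its lowest located minimum.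

And the enthalpy? The enthalpy of activation is the enthalpy of the saddle point minus that of the reactant, with the thermal and pressure-volume terms included beside the electronic and zero-point energies. The computed value is a barrier of 4.7 kcal/mol at ωB97M-V/def2-TZVP//B3LYP-D3(BJ)/def2-SVP in the gas phase, in enthalpy, above the reactant at its lowest located minimum.

Where does the free energy stand? The saddle point lies at a barrier of 7.5 kcal/mol at ωB97M-V/def2-TZVP//B3LYP-D3(BJ)/def2-SVP in the gas phase, in free energy (harmonic, 1 atm), above the reactant at its lowest located minimum. The treatment of the low modes is the next choice, and it gives a barrier of 7.2 kcal/mol at ωB97M-V/def2-TZVP//B3LYP-D3(BJ)/def2-SVP in the gas phase, in free energy (low modes after Grimme, 1 atm), above the reactant at its lowest located minimum.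

What does the standard state do? The harmonic treatment then gives a barrier of 7.5 kcal/mol at ωB97M-V/def2-TZVP//B3LYP-D3(BJ)/def2-SVP in the gas phase, in free energy (harmonic, 1 M), above the reactant at its lowest located minimum. The other treatment of the low modes gives a barrier of 7.2 kcal/mol at ωB97M-V/def2-TZVP//B3LYP-D3(BJ)/def2-SVP in the gas phase, in free energy (low modes after Grimme, 1 M), above the reactant at its lowest located minimum.

What do other levels make of the same geometries? Side by side, the barrier in electronic energy above the reactant at its lowest located minimum in the gas phase, always with the saddle point and the minima on both sides as optimised at B3LYP-D3(BJ)/def2-SVP, comes to 5.2 kcal/mol at B3LYP-D3(BJ)/def2-SVP, 5.3 kcal/mol at M06-2X/6-31G(d), 5.6 kcal/mol at PBE0-D3(BJ)/def2-TZVP and 7.1 kcal/mol at ωB97M-V/def2-TZVP. Taking the first of these as the yardstick, with B3LYP-D3(BJ)/def2-SVP as the reference, M06-2X/6-31G(d)//B3LYP-D3(BJ)/def2-SVP moves the barrier, counted from the reactant at its lowest located minimum, by no more than 0.1 kcal/mol, in electronic energy in the gas phase: the two values count as about the same. For the third of them, with B3LYP-D3(BJ)/def2-SVP as the reference, PBE0-D3(BJ)/def2-TZVP//B3LYP-D3(BJ)/def2-SVP moves the barrier, counted from the reactant at its lowest located minimum, by no more than 0.4 kcal/mol, in electronic energy in the gas phase: the two values count as about the same.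

What does a surrounding continuum do to the barrier? The calculation tries four such models. For the first, going from the gas phase to a conductor-like polarizable continuum model of acetonitrile at B3LYP-D3(BJ)/def2-SVP, in electronic energy, moves the barrier, counted from the reactant at its lowest located minimum, by 0.4 kcal/mol: the two values count as about the same. For the second, going from the gas phase to the SMD (solvation model based on density) continuum model of acetonitrile at B3LYP-D3(BJ)/def2-SVP, in electronic energy, moves the barrier, counted from the reactant at its lowest located minimum, by 0.3 kcal/mol: the two values count as about the same. For the third, going from the gas phase to a conductor-like polarizable continuum model of toluene at B3LYP-D3(BJ)/def2-SVP, in electronic energy, moves the barrier, counted from the reactant at its lowest located minimum, by 0.3 kcal/mol: the two values count as about the same. For the fourth, going from the gas phase to the SMD (solvation model based on density) continuum model of toluene at B3LYP-D3(BJ)/def2-SVP, in electronic energy, moves the barrier, counted from the reactant at its lowest located minimum, by 0.1 kcal/mol: the two values count as about the same.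

Where does the step lead? This step has a -25.0 kcal/mol reaction energy at B3LYP-D3(BJ)/def2-SVP in the gas phase, in electronic energy, between the minima at the two ends of the path. The same step has a -29.4 kcal/mol reaction energy at ωB97M-V/def2-TZVP//B3LYP-D3(BJ)/def2-SVP in the gas phase, in electronic energy, between the minima at the two ends of the path.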